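Notes to self on the ring contraction `C=[C:6]1C[C:5](C)=[C:2](O)[NH:7]1>>[H]/[N:7]=[C:2](\O)[C@:5]1(C)C[C:6]1=C`.

On seeing the structures, the forecaster thought of a migration: C6 with its exocyclic methylene group should hop from N7 over to C5. That is a fair place to start reading, so here is what the drawings themselves say. The reactant `C=[C:6]1C[C:5](C)=[C:2](O)[NH:7]1` is a five-membered ring holding N7, C2, C5, an unlabelled methylene carbon and C6. C2 carries the hydroxy group, C5 carries the methyl group, and C6 carries the exocyclic methylene group. In the product `[H]/[N:7]=[C:2](\O)[C@:5]1(C)C[C:6]1=C` the three-membered ring is made of C5, the unlabelled methylene carbon and C6. To get there, C6-C5 forms and N7-C6 breaks. In the drawings, N7-C2 rises to a double bond and C2-C5 drops to a single bond. The reacting atoms N7, C2, C5 and C6 make up a ring of four atoms at the transition state.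

Now the forecast, kept short. The forecaster reasoned that building a three-membered ring from a five-membered one should cost energy. It reasoned further that the nitrogen lone pair would give up its delocalisation toward the hydroxy-substituted double bond once N7 becomes an imine nitrogen. The forecaster thought that the exocyclic methylene group on C6 could spread radical or cationic character during the shift (mistakenly, since a radical or cation at C6 would be vinylic, with its orbital orthogonal to the exocyclic π bond), and that the methyl and hydroxy groups would help at C5 and C2. The forecaster pictured a transition state with radical character at both ends of the shift, and it expected the barrier to be set accordingly. The forecaster argued that an energy-consuming step should have a late transition state. It expected the breaking bond to be stretched and the forming bond to be partly closed, with the migrating carbon roughly midway between N7 and C5.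

On to the calculation, geometry before energy. The starting value for the breaking bond is N7-C6 at 1.41 Å at the reactant end of the path. The optimised saddle point has N7-C6 at 2.11 Å at the transition state. On that stretch, the forecast of 2.10 Å for N7-C6 was 0.01 Å too short, which counts as a hit. The partner bond across the four-atom ring appears as C6-C5 at 1.97 Å, on its way to C6-C5 at 1.48 Å at the product end of the path. The blind forecast of 2.10 Å for C6-C5 at the transition state was 0.13 Å too long, which counts as a hit.

Next question: how high is the climb? A convention to fix beforehand: unless something else is named, an energy here is an electronic energy at B3LYP-D3(BJ)/def2-SVP in the gas phase, and a barrier is counted from the minimum at the reactant end of the path. The step ends with a 22.9 kcal/mol reaction energy in electronic energy between the minima at the two ends of the path at B3LYP-D3(BJ)/def2-SVP in the gas phase. The saddle point itself stands for a 77.2 kcal/mol barrier in electronic energy above the minimum at the reactant end of the path at B3LYP-D3(BJ)/def2-SVP in the gas phase. For the height of the step, the blind forecast of 48.0 kcal/mol for the barrier in electronic energy above the minimum at the reactant end of the path at B3LYP-D3(BJ)/def2-SVP in the gas phase was 29.2 kcal/mol too low.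

Then the electronic side. For what follows, the charges are IAO charges and the bond orders are of Wiberg's kind, in the IAO basis. The migrating carbon is bound on both sides, with C6-C5 with a bond order of 0.45 at the transition state and N7-C6 with a bond order of 0.36. The two bonds that only shift their order show up as N7-C2 with a bond order of 1.50 and C2-C5 with a bond order of 1.24. Charges, always reactant next to saddle point for the same atom: the nitrogen carries -0.34 e on N7 at the reactant end of the path and then -0.52 e on N7 at the transition state. The migrating carbon has 0.13 e on C6 at the reactant end of the path and 0.16 e on C6 at the transition state. The receiving carbon has -0.10 e on C5 at the reactant end of the path and -0.10 e on C5 at the transition state.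

How far along is each bond at the top? For the new bond, C6-C5 has covered 47% of the way to its product bond order. For the old one, N7-C6 has covered 69% of the way to its product bond order. Side by side, at the transition state, C6-C5 is less advanced than N7-C6. The calculation also assigns a synchronicity of 0.82 at the transition state, and along the path the bonds change in one stage. Averaged, the two forming and breaking bonds have made 58% of their change in bond order on average at the transition state. Where that places the saddle point on the way from reactant to product: the blind forecast that the transition state would be late does not hold: the transition state is central.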